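As drawn in `C[C@@]1(c2ccccc2)C[C@@H:1]2[C:6](=O)[O:5][C@H:2]1[CH:4]=[CH:3]2>>O=[C:6]=[O:5].C[C@@]1(c2ccccc2)C[CH:1]=[CH:3][CH:4]=[CH:2]1`, the reacting carbon C2 carries one hydrogen and is bonded to a quaternary carbon bearing a methyl group and a phenyl group, while C1 carries one hydrogen and is bonded to a methylene group whose other end is joined to that same quaternary carbon. Two further links join C1 and C2. One is the alkene unit of C3 and C4, each bearing one hydrogen: C1 is bonded to C3, C2 is bonded to C4, and C3 and C4 share a double bond. The other is the ester unit of a lactone: C1 is bonded to the carbonyl carbon C6, and C6 is bonded to the ring oxygen O5, which is bonded to C2. The bicyclic core's one all-carbon ring has six atoms. In the reaction, C1-C6 breaks and C2-O5 breaks, and the ester unit leaves as carbon dioxide, in which O5-C6 rises to a double bond. The ring that remains is a cyclohexadiene: C1-C3 rises to a double bond, C4-C2 rises to a double bond, and C3-C4 drops to a single bond, with C1 and C2 now alkene carbons bearing one hydrogen each. 30 reactions that we have computed ourselves make up a card (a summary in numbers, counted over reactions of one class) of this reaction's class: each is, as drawn, a retro-Diels-Alder loss of carbon dioxide from the bicyclic adduct of a 2-pyrone and an alkene; they all start from the adduct of 2-pyrone or methyl 2-pyrone-5-carboxylate and a 1,1-disubstituted alkene. A barrier counts from the minimum at the reactant end of the path; all energies are electronic, at ωB97M-V/def2-TZVP//B3LYP-D3(BJ)/def2-SVP in the gas phase. On the card the middle eight tenths of the barriers run from 35.9 kcal/mol to 39.7 kcal/mol, around a median of 38.0 kcal/mol. Estimating each member by the median of all the others gives a mean absolute error of 1.2 kcal/mol, and 80% of the members come out within two kcal/mol. The other members' median gives this reaction 37.9 kcal/mol. The calculation on this reaction itself puts the barrier at 39.7 kcal/mol. That lies at the upper edge of the span of the card's middle eight tenths, within 0.1 kcal/mol of that end. By 1.8 kcal/mol the estimate is too low: a miss larger than the card's mean error, 1.2 kcal/mol. At the saddle point, C1-C6 measures 1.77 Å to 1.84 Å in eight of ten of the card's reactions, 1.82 Å by the card's estimate and 1.79 Å in the calculation; C2-O5 measures 2.11 Å to 2.23 Å in eight of ten of the card's reactions, 2.16 Å by the card's estimate and 2.21 Å in the calculation.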